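I start with what is drawn. The diene is `FC(F)(F)[C:1]([CH:6]=[CH2:4])=[CH2:5]`. C1 carries the trifluoromethyl group and is joined to C5 and C6. C4 and C5 are the two methylene ends. The other molecule is `O=[N+]([O-])[CH:9]=[CH2:8]`. Its nitro group sits on C9, and C8 is a plain methylene end.

Now the product, `O=[N+]([O-])[C@@H:9]1[CH2:4][CH:6]=[C:1](C(F)(F)F)[CH2:5][CH2:8]1`. It holds a ring of six carbon atoms. I read off which ends have met. C4-C9 forms. C5-C8 forms. That makes two new bonds. The carbon with the nitro group is now joined to C4, the diene end that lies away from the trifluoromethyl carbon. C6-C1 rises to a double bond. C4-C6 drops to a single bond. C1-C5 drops to a single bond. C9-C8 drops to a single bond. I commit to that bookkeeping and move on.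

At the saddle point the reacting atoms form a ring of six atoms, and the approach is exo. The saddle point and the minima on both sides were optimised at B3LYP-D3(BJ)/def2-SVP in the gas phase. Every other level is a single point on those geometries.

What do I want to know? How high is the barrier at the level of the geometries? What does each of the two other levels do to that number? How far apart do the reaction energies lie?

I need a convention for the energies: what follows is electronic energy at B3LYP-D3(BJ)/def2-SVP in the gas phase wherever nothing else is named, with each barrier counted from the separated molecules.

Shifts come before absolute values. I keep the basis set and take the second functional: set against B3LYP-D3(BJ)/def2-SVP, PBE0-D3(BJ)/def2-SVP//B3LYP-D3(BJ)/def2-SVP lowers the barrier, counted from the separated molecules, by 1.7 kcal/mol, both in electronic energy in the gas phase. Then the third level, where functional and basis set are both different: set against B3LYP-D3(BJ)/def2-SVP, ωB97M-V/def2-TZVP//B3LYP-D3(BJ)/def2-SVP raises the barrier, counted from the separated molecules, by 7.4 kcal/mol, both in electronic energy in the gas phase.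

Now the barriers themselves, in the same order of levels: the barrier in electronic energy above the separated molecules in the gas phase, always with the saddle point and the minima on both sides as optimised at B3LYP-D3(BJ)/def2-SVP, comes to 7.2 kcal/mol at B3LYP-D3(BJ)/def2-SVP, 5.5 kcal/mol at PBE0-D3(BJ)/def2-SVP and 14.6 kcal/mol at ωB97M-V/def2-TZVP.

The reaction energies are a separate matter. The level of the geometries yields a -54.0 kcal/mol reaction energy in electronic energy between the separate, relaxed molecules of the two sides at B3LYP-D3(BJ)/def2-SVP in the gas phase. The second level comes to a -64.4 kcal/mol reaction energy in electronic energy between the separate, relaxed molecules of the two sides at PBE0-D3(BJ)/def2-SVP//B3LYP-D3(BJ)/def2-SVP in the gas phase. For the third level I note a -53.4 kcal/mol reaction energy in electronic energy between the separate, relaxed molecules of the two sides at ωB97M-V/def2-TZVP//B3LYP-D3(BJ)/def2-SVP in the gas phase.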